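Two bonds have to go in `C[O:9][C@:6]1(C)[N:8]=[N:3]1>>C[O:9][C:6]C.[N:8]#[N:3]`: C6-N8 and C6-N3 break, and the drawn reaction forms no new bond. Those two bonds tie C6 into the three-membered ring with N8 and N3. N8-N3 is drawn double on the left and triple on the right. C6 also carries O9 with its methyl group, plus a methyl group of its own, and both stay on it. So the ring opens and two molecules stand on the right: one holds N8 and N3, the other holds everything else. The step drawn here, read from left to right, is a loss of dinitrogen from a diazirine to a carbene.

I fix the geometry next. The saddle point and the minima on both sides were optimised at B3LYP-D3(BJ)/def2-SVP. Every other level is a single point on those geometries. I keep those structures and change the level alone. What does each of the other levels do to the barrier? How high is the barrier at each of them? And on which side of zero does the reaction energy come out? I leave these open and take them in turn.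

I settle the convention now: unless something else is named, an energy here is an electronic energy at B3LYP-D3(BJ)/def2-SVP in the gas phase, and a barrier is counted from the reactant at its lowest located minimum.

I begin with the level that keeps the basis set of the geometry's own level. There, in electronic energy in the gas phase, the change from B3LYP-D3(BJ)/def2-SVP to B3LYP/def2-SVP//B3LYP-D3(BJ)/def2-SVP moves the barrier, counted from the reactant at its lowest located minimum, by 0.5 kcal/mol, which counts as about the same. My next stop is a new functional on a new basis set. Here, in electronic energy in the gas phase, the change from B3LYP-D3(BJ)/def2-SVP to PBE0-D3(BJ)/def2-TZVP//B3LYP-D3(BJ)/def2-SVP raises the barrier, counted from the reactant at its lowest located minimum, by 2.3 kcal/mol. I treat the third level in the same way. For it, in electronic energy in the gas phase, the change from B3LYP-D3(BJ)/def2-SVP to ωB97M-V/def2-TZVP//B3LYP-D3(BJ)/def2-SVP raises the barrier, counted from the reactant at its lowest located minimum, by 2.0 kcal/mol. Two levels remain, with one functional and two basis sets. For the one, in electronic energy in the gas phase, the change from B3LYP-D3(BJ)/def2-SVP to ωB97X-D/6-311+G(d,p)//B3LYP-D3(BJ)/def2-SVP raises the barrier, counted from the reactant at its lowest located minimum, by 3.4 kcal/mol. For the other, in electronic energy in the gas phase, the change from B3LYP-D3(BJ)/def2-SVP to ωB97X-D/def2-TZVP//B3LYP-D3(BJ)/def2-SVP raises the barrier, counted from the reactant at its lowest located minimum, by 2.7 kcal/mol.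

Those are the five shifts. Now the barriers themselves, in the same order of levels, with the geometry's own level at the head. The barrier in electronic energy above the reactant at its lowest located minimum in the gas phase, always with the saddle point and the minima on both sides as optimised at B3LYP-D3(BJ)/def2-SVP, comes to 27.5 kcal/mol at B3LYP-D3(BJ)/def2-SVP, 28.0 kcal/mol at B3LYP/def2-SVP, 29.8 kcal/mol at PBE0-D3(BJ)/def2-TZVP, 29.5 kcal/mol at ωB97M-V/def2-TZVP, 30.9 kcal/mol at ωB97X-D/6-311+G(d,p) and 30.2 kcal/mol at ωB97X-D/def2-TZVP.

My last question concerns the two sides of the step as separate molecules. I start again from the geometry's own level, where the step carries a 4.6 kcal/mol reaction energy in electronic energy between the separate, relaxed molecules of the two sides at B3LYP-D3(BJ)/def2-SVP in the gas phase. Next in line stands a 2.2 kcal/mol reaction energy in electronic energy between the separate, relaxed molecules of the two sides at B3LYP/def2-SVP//B3LYP-D3(BJ)/def2-SVP in the gas phase. The same step then shows a 7.0 kcal/mol reaction energy in electronic energy between the separate, relaxed molecules of the two sides at PBE0-D3(BJ)/def2-TZVP//B3LYP-D3(BJ)/def2-SVP in the gas phase. I write down a -1.7 kcal/mol reaction energy in electronic energy between the separate, relaxed molecules of the two sides at ωB97M-V/def2-TZVP//B3LYP-D3(BJ)/def2-SVP in the gas phase. I end on the remaining pair, a 1.7 kcal/mol reaction energy in electronic energy between the separate, relaxed molecules of the two sides at ωB97X-D/6-311+G(d,p)//B3LYP-D3(BJ)/def2-SVP in the gas phase and a 0.5 kcal/mol reaction energy in electronic energy between the separate, relaxed molecules of the two sides at ωB97X-D/def2-TZVP//B3LYP-D3(BJ)/def2-SVP in the gas phase.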